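Start with what sits on the ring of the reactant, `O=[C:8]1[CH2:2][C:9](Oc2ccccc2)=[CH:5][CH2:6][O:4]1`. The ring has six atoms: O4, C8, C2, C9, C5 and C6. C8 carries a carbonyl oxygen and is bonded to the ring oxygen O4, so the ring holds a cyclic ester group. C2 is a methylene between that carbonyl carbon and C9. C9 carries the phenoxy group and is double-bonded to C5, which bears one hydrogen. C6 is a second methylene, between C5 and O4. The phenoxy group thus sits on the ring's only carbon-carbon double bond, and each end of the ester group has a methylene next to it.

The step as drawn is `O=[C:8]1[CH2:2][C:9](Oc2ccccc2)=[CH:5][CH2:6][O:4]1>>O=[C:8]=[O:4].c1ccc(O[C:9](=[CH2:2])[CH:5]=[CH2:6])cc1`. Two bonds break: C2-C8 and C6-O4. These are the ring bonds on either side of the ester unit, so C8 leaves with both its oxygens as carbon dioxide, `O=[C:8]=[O:4]`. O4 starts as a ring oxygen with two single bonds, and O4-C8 rises to a double bond. The four remaining carbons make up an open chain, `[CH2:6]=[CH:5][C:9](=[CH2:2])Oc1ccccc1`. In that chain C2-C9 rises to a double bond, C5-C6 rises to a double bond and C9-C5 drops to a single bond. The one carbon-carbon double bond of the ring has become two, with the phenoxy group still on C9. Counted round the ring, all six ring bonds change, and every one of them is already there in the reactant. No hydrogen changes its carbon, and the phenyl ring of the phenoxy group takes no part in any of this. One molecule goes in, two come out.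

Each number in a solvent rests on single points at the gas-phase geometries, in electronic energy at B3LYP-D3(BJ)/def2-SVP, and is set against the gas phase; the barrier is counted from the minimum at the reactant end of the path; up to 0.5 kcal/mol counts as about the same. The calculation finds a barrier of 31.1 kcal/mol in the gas phase. The conductor-like model lowers the barrier by 3.0 kcal/mol in acetonitrile and lowers it by 1.6 kcal/mol in toluene. SMD lowers the barrier by 1.9 kcal/mol in acetonitrile and lowers it by 0.6 kcal/mol in toluene. Between the conductor-like model and SMD the barrier differs most for acetonitrile: by 1.1 kcal/mol, SMD's being the higher. Charges are IAO charges. The labelled atoms as drawn are the six ring atoms C2, C5, C6, C8, C9 and O4: at them C2-C8 and C6-O4 break, C2-C9, C5-C6 and O4-C8 rise to double bonds, and C9-C5 drops to a single bond. The labelled atoms bear 0.31 e more charge, whatever its sign, at the transition state than at the reactant end of the path. Take 100 steps computed alike whose labelled atoms bear over 0.10 e more charge, signs aside, at the transition state: acetonitrile in the conductor-like model lowers the barrier in 64 of them, leaves it about the same in 20 and raises it in 16; this step is among the 64 with the lower barrier; in SMD acetonitrile lowers this step's barrier.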